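The forecaster thought at once of a fragmentation when it saw `C=C[C:9](=O)[C:7](C)([CH3:3])N` set against its two products, `[CH2:3]=[C:7](C)N` and `C=C[CH:9]=O`. As drawn, C7 is the carbon that carries the amino group and two methyl groups, and C9 is the carbonyl carbon next to it, which also bears the vinyl group. C7-C9 breaks. H3 leaves the methyl carbon: C3-H3 breaks and C9-H3 forms. C7-C3 rises to a double bond. The reacting atoms H3, C3, C7 and C9 form a ring of four atoms at the transition state.

The forecaster reasoned that a hydrogen shift through so small a ring would be costly in geometry and in electrons. It thought that the amino group on C7 could feed electron density into the carbon that parts from C9, so that C7 might take on some cationic character. On the other side, the forecaster pictured H3 arriving at C9 like a hydride, with the carbonyl oxygen expected to take up negative charge. This push and pull was expected to take something off the cost, while the forecaster judged that the ring geometry and the cleavage of a carbon-carbon bond would still set the size of the barrier. The forecaster argued that the cleavage would have to go a good way for the cationic character to develop, so the gap between C7 and C9 should be stretched considerably. The hydrogen was expected to sit roughly midway between C3 and C9. With breaking and forming both partly done, the forecaster concluded that the transition state would be central.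

Now to the optimised saddle point, starting with the bond that holds the two fragments. The starting ketone has C7-C9 measuring 1.56 Å at the reactant end of the path, and the saddle point has C7-C9 measuring 1.90 Å at the transition state. On that separation, the forecast of 2.10 Å for C7-C9 was 0.20 Å too long.

The travelling hydrogen comes next. It begins with C3-H3 measuring 1.10 Å at the reactant end of the path. In the four-atom ring the calculation finds C3-H3 measuring 1.45 Å at the transition state and C9-H3 measuring 1.29 Å. The forecast of 1.40 Å for C9-H3 was 0.11 Å too long, which counts as a hit. The motion that carries the molecule over the top has a single imaginary frequency of 1344i cm-1, and of the stretching of the three forming and breaking bonds in the imaginary mode, C3-H3 makes up 65%.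

How far has each bond come by then? A word on the bookkeeping: the bond orders are of Wiberg's kind, in the IAO basis and the charges are IAO charges, at B3LYP-D3(BJ)/def2-SVP. For the hydrogen's old bond, C3-H3 has covered 63% of the way to its product bond order at the transition state; for its new one, C9-H3 has covered 55% of the way to its product bond order. For the carbon-carbon bond, C7-C9 has covered 47% of the way to its product bond order. Over the set, on average the three forming and breaking bonds stand at 55% of their change in bond order. As to where the saddle point lies along the way, the blind forecast that the transition state would be central holds: the transition state is central.

What remains is the height of the climb. The convention: unless something else is named, an energy here is an electronic energy at ωB97M-V/def2-TZVP on geometries from B3LYP-D3(BJ)/def2-SVP in the gas phase, and a barrier is counted from the minimum at the reactant end of the path. The products come out with a reaction energy in electronic energy between the minima at the two ends of the path at ωB97M-V/def2-TZVP//B3LYP-D3(BJ)/def2-SVP in the gas phase that comes to 17.3 kcal/mol. Two other functionals were tried on the same geometries, one returning a 77.7 kcal/mol barrier in electronic energy above the minimum at the reactant end of the path at B3LYP-D3(BJ)/def2-SVP in the gas phase. The other returns a 79.3 kcal/mol barrier in electronic energy above the minimum at the reactant end of the path at M06-2X/def2-TZVP//B3LYP-D3(BJ)/def2-SVP in the gas phase. The reference level yields an 80.2 kcal/mol barrier in electronic energy above the minimum at the reactant end of the path at ωB97M-V/def2-TZVP//B3LYP-D3(BJ)/def2-SVP in the gas phase. Set against that figure, the blind forecast of 65.0 kcal/mol for the barrier in electronic energy above the minimum at the reactant end of the path at ωB97M-V/def2-TZVP//B3LYP-D3(BJ)/def2-SVP in the gas phase was 15.2 kcal/mol too low.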